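`COC(=O)C[N+:7](=[CH2:5])[O-:8].FC(F)(F)C[C:6]#[CH:3]>>COC(=O)C[N:7]1[CH2:5][C:6](CC(F)(F)F)=[CH:3][O:8]1`

`COC(=O)C[N+:7](=[CH2:5])[O-:8].FC(F)C[C:6]#[CH:3]>>COC(=O)C[N:7]1[CH2:5][C:6](CC(F)F)=[CH:3][O:8]1`

The two reactions drawn here belong to one class: read from left to right, each is a 1,3-dipolar cycloaddition of a nitrone to an alkyne.

The trifluoromethyl member and the difluoromethyl member share one nitrone, `[CH2:5]=[N+:7]([O-:8])CC(=O)OC`. In it, N7 carries a formal positive charge, is double-bonded to the methylene carbon C5 and single-bonded to the negatively charged oxygen O8; its third substituent is a methylene group bearing a methyl ester. The partner in each reaction is a terminal alkyne: C3 is the terminal carbon, which carries hydrogen, and C6 is the internal carbon, which carries a side chain. The trifluoromethyl member uses `[CH:3]#[C:6]CC(F)(F)F`, the difluoromethyl member `[CH:3]#[C:6]CC(F)F`. Two bonds form in each reaction and none breaks: C5-C6 joins the methylene end of the nitrone to the internal alkyne carbon, and O8-C3 joins the nitrone oxygen to the terminal alkyne carbon. C5-N7 drops to a single bond, and C6-C3 changes from a triple to a double bond. The one group that is changed ends the side chain: a trifluoromethyl group in one member, a difluoromethyl group in the other, where hydrogen replaces one fluorine. It sits on the methylene carbon bonded to C6, one atom removed from the reacting atom C6. The products, `COC(=O)C[N:7]1[CH2:5][C:6](CC(F)(F)F)=[CH:3][O:8]1` for the trifluoromethyl member and `COC(=O)C[N:7]1[CH2:5][C:6](CC(F)F)=[CH:3][O:8]1` for the difluoromethyl member, each hold a five-membered ring of N7, C5, C6, C3 and O8, with N7 bonded directly to O8 and a carbon-carbon double bond between C6 and C3.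

A barrier means, for both members, the height above the separated molecules; no lower barrier is named where the two lie within 1.0 kcal/mol; every barrier below is an electronic energy in the gas phase; the energies at both levels rest on the geometries optimised at B3LYP-D3(BJ)/def2-SVP. For the trifluoromethyl member the barrier at B3LYP-D3(BJ)/def2-SVP is 2.8 kcal/mol, for the difluoromethyl member it is 3.6 kcal/mol: the two lie 0.8 kcal/mol apart, too close to call. The trifluoromethyl member's barrier stands at 9.4 kcal/mol and the difluoromethyl member's at 10.9 kcal/mol at ωB97M-V/def2-TZVP: the trifluoromethyl member has the lower barrier, by 1.5 kcal/mol. The trifluoromethyl member's barrier moves by +6.6 kcal/mol from B3LYP-D3(BJ)/def2-SVP to ωB97M-V/def2-TZVP, the difluoromethyl member's by +7.3 kcal/mol; with its sign, as the difluoromethyl member's barrier less the trifluoromethyl member's, the gap reads +0.8 kcal/mol and then +1.5 kcal/mol: a move of 0.7 kcal/mol. Taking the counted pairs of the class together, 258 pairs of 264 reactions, by size, the median move is 4.9 kcal/mol for a barrier and 0.5 kcal/mol for a gap, and eight gaps of ten move by 1.0 kcal/mol or less; where the gap is called at B3LYP-D3(BJ)/def2-SVP, in 180 pairs, the order holds at ωB97M-V/def2-TZVP in 148, turns in 1 and is too close to call in 31; this pair is among those counted. Should a further pair of this class come up, what the gap is at B3LYP-D3(BJ)/def2-SVP serves as the estimate at ωB97M-V/def2-TZVP, and eight of ten stay within 1.0 kcal/mol of that; the barriers themselves move at least twice as far: 4.9 kcal/mol in the median against 0.5 kcal/mol; the 1.0 kcal/mol comes from the spread of the gaps' moves and says nothing of the error of either level. Here the gap moves by 0.7 kcal/mol, which is within the allowance of 1.0 kcal/mol; and an order that cannot be called at B3LYP-D3(BJ)/def2-SVP is called at ωB97M-V/def2-TZVP: the lower barrier is the trifluoromethyl member's.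

How often such an estimate holds was counted on some computed cases of the class; for further cases it may hold less often.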